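`C/[N:8]=[CH:3]/[O:4][c:5]1ccc(-c2cccnc2)cn1`

Let's put the structures up and see what sits around the reacting atoms. C5 is a carbon of a pyridine ring, bonded to the ring nitrogen, and it carries O4. O4 is joined to C3, a carbon with one hydrogen, and C3 is double-bonded to N8, which bears a methyl group. The same pyridine ring carries a second pyridine ring as a substituent. The step on our board is `C/[N:8]=[CH:3]/[O:4][c:5]1ccc(-c2cccnc2)cn1>>C[N:8]([CH:3]=[O:4])[c:5]1ccc(-c2cccnc2)cn1`.

Reading across the arrow, we see that C5-O4 breaks and C5-N8 forms in the same step. O4-C3 rises to a double bond, and C3-N8 drops to a single bond. The step drawn here, read from left to right, is a Chapman rearrangement.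

We have the saddle point and the minima on both sides as optimised at B3LYP-D3(BJ)/def2-SVP in the gas phase. Every other level we meet is a single point on those structures. How high is the barrier, what is the reaction energy, and how far do these numbers differ from level to level? The level is B3LYP-D3(BJ)/def2-SVP in the gas phase, the energies are given in electronic energy and a barrier is counted from the reactant at its lowest located minimum, unless something else is named.

We begin at the level of the optimisation, where the calculation gives a barrier that comes to 39.4 kcal/mol above the reactant at its lowest located minimum, in electronic energy at B3LYP-D3(BJ)/def2-SVP in the gas phase. For the whole step we write down a -24.0 kcal/mol reaction energy between the reactant and the product, each at its lowest located minimum, in electronic energy at B3LYP-D3(BJ)/def2-SVP in the gas phase.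

Now we turn to a level with another basis set. Its single point yields a barrier that comes to 40.1 kcal/mol above the reactant at its lowest located minimum, in electronic energy at B3LYP/6-31G(d)//B3LYP-D3(BJ)/def2-SVP in the gas phase. The step carries a -20.6 kcal/mol reaction energy between the reactant and the product, each at its lowest located minimum, in electronic energy at B3LYP/6-31G(d)//B3LYP-D3(BJ)/def2-SVP in the gas phase. Set against B3LYP-D3(BJ)/def2-SVP, B3LYP/6-31G(d)//B3LYP-D3(BJ)/def2-SVP moves the barrier, counted from the reactant at its lowest located minimum, by 0.7 kcal/mol: the two values count as about the same; both barriers are in electronic energy in the gas phase.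

Let's keep that basis set and change the functional. This single point yields a barrier that comes to 43.0 kcal/mol above the reactant at its lowest located minimum, in electronic energy at M06-2X/6-31G(d)//B3LYP-D3(BJ)/def2-SVP in the gas phase. Beside it we note a -21.5 kcal/mol reaction energy between the reactant and the product, each at its lowest located minimum, in electronic energy at M06-2X/6-31G(d)//B3LYP-D3(BJ)/def2-SVP in the gas phase. Set against B3LYP-D3(BJ)/def2-SVP, M06-2X/6-31G(d)//B3LYP-D3(BJ)/def2-SVP raises the barrier, counted from the reactant at its lowest located minimum, by 3.6 kcal/mol; both barriers are in electronic energy in the gas phase.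

The next pair shares one functional, with two basis sets. On the basis set of the optimisation we have a barrier that comes to 37.9 kcal/mol above the reactant at its lowest located minimum, in electronic energy at PBE0-D3(BJ)/def2-SVP//B3LYP-D3(BJ)/def2-SVP in the gas phase. The step carries a -25.3 kcal/mol reaction energy between the reactant and the product, each at its lowest located minimum, in electronic energy at PBE0-D3(BJ)/def2-SVP//B3LYP-D3(BJ)/def2-SVP in the gas phase. Set against B3LYP-D3(BJ)/def2-SVP, PBE0-D3(BJ)/def2-SVP//B3LYP-D3(BJ)/def2-SVP lowers the barrier, counted from the reactant at its lowest located minimum, by 1.5 kcal/mol; both barriers are in electronic energy in the gas phase.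

With the second basis set of the pair we write a barrier that comes to 37.3 kcal/mol above the reactant at its lowest located minimum, in electronic energy at PBE0-D3(BJ)/def2-TZVP//B3LYP-D3(BJ)/def2-SVP in the gas phase. Beside it goes a -23.2 kcal/mol reaction energy between the reactant and the product, each at its lowest located minimum, in electronic energy at PBE0-D3(BJ)/def2-TZVP//B3LYP-D3(BJ)/def2-SVP in the gas phase. Set against B3LYP-D3(BJ)/def2-SVP, PBE0-D3(BJ)/def2-TZVP//B3LYP-D3(BJ)/def2-SVP lowers the barrier, counted from the reactant at its lowest located minimum, by 2.1 kcal/mol; both barriers are in electronic energy in the gas phase.

One level remains, with a functional and a basis set of its own. Its single point yields a barrier that comes to 39.2 kcal/mol above the reactant at its lowest located minimum, in electronic energy at ωB97X-D/6-311+G(d,p)//B3LYP-D3(BJ)/def2-SVP in the gas phase. For the whole step we note a -24.3 kcal/mol reaction energy between the reactant and the product, each at its lowest located minimum, in electronic energy at ωB97X-D/6-311+G(d,p)//B3LYP-D3(BJ)/def2-SVP in the gas phase. Set against B3LYP-D3(BJ)/def2-SVP, ωB97X-D/6-311+G(d,p)//B3LYP-D3(BJ)/def2-SVP moves the barrier, counted from the reactant at its lowest located minimum, by 0.2 kcal/mol: the two values count as about the same; both barriers are in electronic energy in the gas phase.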